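Here is the problem as we set it on the board. The reaction is `[H]/N=C\[C:9](=[C:1]=C)[CH2:6][CH:4]=O>>[H]/N=C\[C:9]([C:1](=C)[CH:4]=O)=[CH2:6]`. The convention for the answer: energies are given in electronic energy at B3LYP-D3/TZVP in the gas phase, unless something else is named, and a barrier is counted from the reactant as the data set optimised it on its own. The saddle point and the energies, at B3LYP-D3/TZVP, come from the RGD1 data set, which assigned the saddle point to this reaction with a trained classifier and reports no path followed from it at a DFT level; ours, on the data set's geometries, are the bond orders and charges, at B3LYP-D3(BJ)/def2-SVP. We ask how high the barrier is, and what the lengths of C1-C4 and C4-C6 are at the transition state.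

We read the structures. In the reactant, C9 carries three carbon neighbours: the imine carbon, the allene carbon C1, and the methylene carbon C6. The formyl carbon C4 sits on C6. In the product, the formyl carbon sits on C1, and C6 is a terminal methylene group doubly bonded to C9. Between the two pictures C1-C4 forms and C4-C6 breaks. C9-C6 rises to a double bond, and C1-C9 drops to a single bond. The reacting atoms are C1, C9, C6 and C4, so the formyl carbon bridges the two outer carbons of a three-carbon unit and a ring of four atoms results at the saddle point.

How high is the barrier? The forecaster reasoned that a four-centre shift should pay a penalty for its tight geometry and poor orbital overlap. It thought the formyl group a good migrating group, because its carbon is electrophilic and the carbonyl could take up electron density. The forecaster argued that the imine group on C9 would steady an allyl-like delocalisation over C6, C9 and C1. It expected the conjugated product to lie below the allene reactant, and it expected that to pull the barrier down.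

For this case the calculation gives a 60.0 kcal/mol barrier in electronic energy at B3LYP-D3/TZVP in the gas phase (above the reactant as the data set optimised it on its own). On the barrier: the blind forecast of 38.0 kcal/mol for the barrier in electronic energy at B3LYP-D3/TZVP in the gas phase (above the reactant as the data set optimised it on its own) was 22.0 kcal/mol too low. For the two sides we find a -12.4 kcal/mol reaction energy in electronic energy at B3LYP-D3/TZVP in the gas phase (between the molecules of the two sides, each as the data set optimised it on its own). For the way back the calculation gives a reverse barrier in electronic energy at B3LYP-D3/TZVP in the gas phase (above the product as the data set optimised it on its own) that comes to 72.5 kcal/mol.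

What are the two lengths at the saddle point? The forecaster expected both changing bonds to be long and close to one another. It guessed the forming bond to be the slightly longer one, because it pictured the transition state a little toward the reactant side.

The calculated saddle point shows C1-C4 at 1.98 Å and C4-C6 at 2.00 Å at the transition state. On the forming bond: the forecast of 2.15 Å for C1-C4 was 0.17 Å too long. On the breaking bond: the forecast of 2.08 Å for C4-C6 was 0.08 Å too long, which counts as a hit.

We also want to see how the bonding is shared out in the four-atom ring. A word on definitions: charges are IAO charges and bond orders are Wiberg bond orders in the IAO basis, at B3LYP-D3(BJ)/def2-SVP on the data set's geometries. Around the bridging formyl carbon we find C1-C4 with a bond order of 0.43 at the transition state and C4-C6 with a bond order of 0.45. In the three-carbon backbone we find C9-C6 with a bond order of 1.24 and C1-C9 with a bond order of 1.29. On the position of the saddle point between the two sides: the two forming and breaking bonds have made 48% of their change in bond order on average, and the transition state is central. The charges in the ring are a charge of 0.24 e on C4 at the transition state, a charge of -0.35 e on C6 and a charge of -0.06 e on C1.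

In short: a barrier of 60.0 kcal/mol in electronic energy at B3LYP-D3/TZVP in the gas phase (above the reactant as the data set optimised it on its own); C1-C4 at 1.98 Å and C4-C6 at 2.00 Å at the transition state.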